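Let us begin at the reactant end of the path, with both partners exactly as drawn: `C[Si](C)(C)[N:3]=[N+:2]=[N-:4].COC(=O)O[CH:9]=[CH2:8]>>COC(=O)O[C@@H:9]1[N:4]=[N:2][N:3]([Si](C)(C)C)[CH2:8]1`. The step drawn here, read from left to right, is a 1,3-dipolar cycloaddition of an azide to an alkene.

Now read the left side with me. In the azide, `C[Si](C)(C)[N:3]=[N+:2]=[N-:4]`, a silicon atom bearing three methyl groups is bonded to N3. N3 is double-bonded to N2, and N2 to N4, and you can read the formal charges off the drawing: plus on N2, minus on N4. That gives you a chain of three nitrogens with N3 and N4 at its ends. The alkene, `[CH2:8]=[CH:9]OC(=O)OC`, has its double bond between C8 and C9. C8 is a methylene end, and C9 carries one hydrogen and the oxygen of a methyl carbonate group.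

What must happen? Look at the right side. N3 is now joined to C8 and N4 to C9, so two bonds form, N3-C8 and N4-C9. The product holds a five-membered ring. Its atoms are C8, C9, N4, N2 and N3. N3-N2 drops to a single bond, and so does C8-C9. The silicon group stays on N3 and the carbonate group stays on C9. I will put the open questions to you as we reach them.

Keep in mind the setting, unless another is named: electronic energy, B3LYP-D3(BJ)/def2-SVP, the gas phase, with a barrier measured from the complex of the two partners. And by bond order is meant the Wiberg bond order in the IAO basis.

Put your eye on the two gaps that must close, N3 to C8 and N4 to C9. 26% into the stretch of the path in which the bonds change, the electronic energy at B3LYP-D3(BJ)/def2-SVP in the gas phase stands at 20.0 kcal/mol above the complex of the two partners; N3-C8 is 2.27 Å long (bond order 0.17), N4-C9 is 2.31 Å long (0.16).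

Where, along this stretch, does the transition state lie? The transition state lies at 46% of the stretch of the path in which the bonds change, and judged by how far the bond changes have come, the transition state is early. How high is that saddle point? The climb to it comes out as a barrier of 24.6 kcal/mol in electronic energy above the complex of the two partners at B3LYP-D3(BJ)/def2-SVP in the gas phase. Beside that stands a barrier of 27.3 kcal/mol in electronic energy above the complex of the two partners at ωB97M-V/def2-TZVP//B3LYP-D3(BJ)/def2-SVP in the gas phase.

Next take N3-C8 and N4-C9 as a pair. Do these two bonds change together, or does one run ahead of the other? Along the path N3-C8 and N4-C9 change together. Bond by bond, N3-C8 has made half of its change by 53% of the stretch of the path in which the bonds change, and N4-C9 has made half of its change by 55% of that stretch. At the transition state, N3-C8 and N4-C9 are about equally far along. The path has a single stage.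

Stay with N3, C8, N4 and C9 for one more look, on the other side of the saddle point. 97% into the stretch of the path in which the bonds change, the electronic energy at B3LYP-D3(BJ)/def2-SVP in the gas phase stands at 7.2 kcal/mol below the complex of the two partners; N3-C8 is 1.57 Å long (bond order 0.93), N4-C9 is 1.60 Å long (0.92). From the point at 97% of that stretch the energy has 7.8 kcal/mol yet to fall to the minimum at the product end of the path. The step as a whole has a reaction energy that comes to -15.0 kcal/mol in electronic energy between the minima at the two ends of the path at B3LYP-D3(BJ)/def2-SVP in the gas phase.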